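I need two new bonds in `O=C1CC[N+:5](=[CH2:4])[N-:9]1.C[C:2](CO)=[CH2:3]>>C[C@:2]1(CO)[N:9]2C(=O)CC[N:5]2[CH2:4][CH2:3]1`: C4-C3 and N9-C2. C4-N5 drops to a single bond. C3-C2 drops to a single bond. One partner is `C=[N+]1CCC(=O)[N-]1`. The other partner carries C2 and C3, with a methyl group and a hydroxymethyl group on C2.

Now the second reaction: `O=C1CC[N+:5](=[CH2:4])[N-:9]1.CO[C:2](C)=[CH2:3]>>CO[C@@:2]1(C)[N:9]2C(=O)CC[N:5]2[CH2:4][CH2:3]1`. The same first partner is there. On C2 the methoxy group stands in place of the hydroxymethyl group, and the methyl group stays. C2 is an atom that gets a new bond, N9-C2. The change sits directly on a reacting atom.

What does this swap do to the barrier? What does it do to N9-C2? And to C4-C3, which ends on the neighbour of C2?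

I fix the convention now: unless the sentence names something else, read every energy as electronic energy at ωB97M-V/def2-TZVP on geometries from B3LYP-D3(BJ)/def2-SVP in the gas phase and every barrier as measured from the separated molecules. Each member's transition state is the exo one; the endo paths are not compared here. Endo and exo go by the alkene's methyl group here, and not by the group that is varied. Now the barrier: going from the methoxy member to the hydroxymethyl member lowers the barrier in electronic energy above the separated molecules at ωB97M-V/def2-TZVP//B3LYP-D3(BJ)/def2-SVP in the gas phase by 5.3 kcal/mol, from 10.3 kcal/mol to 5.0 kcal/mol.

I go to the two transition states. The group stands on C2. The next bond to ask about is N9-C2. How long is it? In the calculation, N9-C2 at the transition state of the methoxy member, 2.53 Å, is longer than that bond at the transition state of the hydroxymethyl member, 2.47 Å.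

Next come C4-C3 and the progress of the forming bonds. I settle the terms: bond orders are Wiberg bond orders in the IAO basis, at B3LYP-D3(BJ)/def2-SVP. How do the two members compare there? The two members are about the same in the C4-C3 distance and the mean share of their change in bond order that the two forming bonds have made, all at the transition state.

Then I take each member on its own. Which new bond has come further? At the transition state of the hydroxymethyl member, C4-C3 is further along than N9-C2. I turn to the methoxy member: at the transition state of the methoxy member, N9-C2 is less advanced than C4-C3.

Where on the path do these saddle points stand? The transition state is early in both members.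

How evenly do the two bonds change? Here, the synchronicity at the transition state of the methoxy member, 0.55, is smaller than that at the transition state of the hydroxymethyl member, 0.66.

Where does the step end? For the two products, the reaction energy in electronic energy between the separate, relaxed molecules of the two sides at ωB97M-V/def2-TZVP//B3LYP-D3(BJ)/def2-SVP in the gas phase for the methoxy member, -43.3 kcal/mol, is higher than that for the hydroxymethyl member, -51.7 kcal/mol.

Does the N9-C2 distance go along with the barrier here?

In this pair the lower barrier in electronic energy above the separated molecules at ωB97M-V/def2-TZVP//B3LYP-D3(BJ)/def2-SVP in the gas phase goes with the shorter N9-C2 distance at the transition state.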